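Two substituents frame this case, and both can be read straight off the drawings. In `C=C[C:1]#[N+:3][O-:8]` a vinyl group sits on C1. C1 is triply bonded to N3, and N3 carries O8 at the end of the chain, with the formal positive charge on N3 and the formal negative charge on O8. In `CCO[C:9]#[CH:7]` an ethoxy group sits on C9, while the other alkyne carbon, C7, bears a hydrogen.

C1 and O8 are the two ends that can take up the alkyne, and either alkyne carbon can go to either end. That is the fork. On the path named substituted carbon at carbon, `C=C[C:1]#[N+:3][O-:8].CCO[C:9]#[CH:7]>>C=C[c:1]1[n:3][o:8][cH:7][c:9]1OCC`, C1-C9 and O8-C7 form, and the ethoxy-bearing carbon stands next to C1 in the ring of `C=Cc1nocc1OCC`. On the path named substituted carbon at oxygen, `C=C[C:1]#[N+:3][O-:8].CCO[C:9]#[CH:7]>>C=C[c:1]1[n:3][o:8][c:9](OCC)[cH:7]1`, C1-C7 and O8-C9 form, and the ethoxy-bearing carbon stands next to O8 in `C=C[c:1]1[cH:7][c:9](OCC)[o:8][n:3]1`. Each path makes two new bonds. Each closes a five-membered ring from the same atoms: C1, N3, O8, C7 and C9. The vinyl group stays on C1 and the ethoxy group stays on C9 throughout. The two paths differ in which alkyne carbon goes to which end.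

The forecaster reasoned that the vinyl group would make C1 the electron-poor end of the first molecule and that O8 would be its electron-rich end. It reasoned that the ethoxy oxygen would push electron density onto C7 and that C9 would stay comparatively poor. A good pairing should join a poor end to a rich end, with C1 going to C7 and O8 going to C9. The forecaster judged that the opposite pairing would be mismatched. The forecaster expected that the substituted carbon at oxygen path would have the lower barrier. The forecaster reasoned that this matching would separate the two transition states by a gap it could put a figure on.

Unless something else is named, an energy here is an electronic energy at ωB97M-V/def2-TZVP on geometries from B3LYP-D3(BJ)/def2-SVP in the gas phase and a barrier is counted from the separated molecules. As to the two barriers themselves, the blind forecast that the substituted carbon at oxygen path would have the lower barrier holds: the barrier in electronic energy above the separated molecules at ωB97M-V/def2-TZVP//B3LYP-D3(BJ)/def2-SVP in the gas phase on the substituted carbon at carbon path, 16.2 kcal/mol, is higher than that on the substituted carbon at oxygen path, 13.2 kcal/mol. The blind forecast of 4.0 kcal/mol for the gap by which the substituted carbon at oxygen path would lie below the other, both barriers taken in electronic energy above the separated molecules at ωB97M-V/def2-TZVP//B3LYP-D3(BJ)/def2-SVP in the gas phase, came out 1.0 kcal/mol too large, which counts as a hit.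

How far have the new bonds come at each saddle point? Bond orders are Wiberg bond orders in the IAO basis and charges are IAO charges, at B3LYP-D3(BJ)/def2-SVP. In the calculation, C1-C9 has made 22% of its change in bond order at the transition state of the substituted carbon at carbon path, and O8-C7 has made 18% of its change in bond order. Turning to the rival path, C1-C7 has made 24% of its change in bond order at the transition state of the substituted carbon at oxygen path, and O8-C9 has made 10% of its change in bond order. For the position of the saddle point along each path, the transition state is early in both paths.

Setting the two paths side by side, the barrier in electronic energy above the separated molecules at ωB97M-V/def2-TZVP//B3LYP-D3(BJ)/def2-SVP in the gas phase of the substituted carbon at oxygen path lies 3.0 kcal/mol below that of the substituted carbon at carbon path, and the substituted carbon at oxygen path is favoured over the substituted carbon at carbon path, of the paths computed. Read at the level of the geometries, the barrier in electronic energy above the separated molecules at B3LYP-D3(BJ)/def2-SVP in the gas phase on the substituted carbon at oxygen path, 7.1 kcal/mol, is lower than that on the substituted carbon at carbon path, 11.4 kcal/mol. For the overall reaction, the reaction energy in electronic energy between the separate, relaxed molecules of the two sides at ωB97M-V/def2-TZVP//B3LYP-D3(BJ)/def2-SVP in the gas phase on the substituted carbon at oxygen path, -94.5 kcal/mol, is lower than that on the substituted carbon at carbon path, -87.6 kcal/mol.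

What, then, differs between the two saddle points in their charges? The carbon end of the first molecule is the place to begin. The charge on C1 at the transition state of the substituted carbon at carbon path, 0.04 e, and that at the transition state of the substituted carbon at oxygen path, 0.05 e, are about the same. The optimised structure on one path has C9 with a charge of 0.12 e at the transition state of the substituted carbon at carbon path and C7 with a charge of -0.29 e. The optimised structure on the rival path has C9 with a charge of 0.20 e at the transition state of the substituted carbon at oxygen path and C7 with a charge of -0.33 e. At the oxygen end, the charge on O8 at the transition state of the substituted carbon at oxygen path, -0.38 e, is more negative than that at the transition state of the substituted carbon at carbon path, -0.29 e. Does the barrier go with the charge on O8 at the transition state?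

In this pair the lower barrier in electronic energy above the separated molecules at ωB97M-V/def2-TZVP//B3LYP-D3(BJ)/def2-SVP in the gas phase goes with the more negative charge on O8 at the transition state.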